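`O=c1o[cH:5][cH:6][cH:4][cH:1]1.CC(C)/[CH:7]=[CH:3]/C>>CC(C)[C@@H:7]1[C@H:1]2C(=O)O[C@H:5]([CH:6]=[CH:4]2)[C@H:3]1C`

`O=c1o[cH:5][cH:6][cH:4][cH:1]1.CCOC(=O)/[CH:7]=[CH:3]/C>>CCOC(=O)[C@@H:7]1[C@H:1]2C(=O)O[C@H:5]([CH:6]=[CH:4]2)[C@H:3]1C`

The pair shown is made of two reactions of a single class: each time, from left to right as drawn, a Diels-Alder reaction of a 2-pyrone with an alkene.

In both the isopropyl member and the ethoxycarbonyl member, the left-hand side holds the same pyrone, a ring with C1 bonded to the carbonyl carbon and C5 bonded to the ring oxygen. Beside it stands an alkene with the double bond C7-C3 and a methyl group on C3. The right-hand side of each reaction holds one molecule, a bicyclic lactone, in which the two partners are joined. It has two bonds that the left-hand side lacks, C1-C7 and C5-C3, and these are the same in both members. No bond is lost outright. C7-C3 drops to a single bond, C1-C4 and C6-C5 drop to single bonds as well, and C4-C6 rises to a double bond. The lactone unit of the pyrone now bridges C1 and C5.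

The one group that is changed sits on C7. The isopropyl member has an isopropyl group there, and the ethoxycarbonyl member has an ethoxycarbonyl group, joined to C7 through its carbonyl carbon. On the left-hand side this group stands directly on an atom of the double bond C7-C3. On the right-hand side it stands on that same atom, now a ring carbon holding the new bond to C1 and the single bond to C3. On each side, then, the group sits on an atom whose bonds change.

A reaction energy is, for both members, the difference between the separate, relaxed molecules of the two sides, left-hand side subtracted from right-hand side; only the kind of energy changes; level and medium stay B3LYP-D3(BJ)/def2-SVP and the gas phase; lower means more negative or less positive, and a lower member is named only where the two differ by more than 1.0 kcal/mol; the same structures, optimised at B3LYP-D3(BJ)/def2-SVP, are used for both kinds of energy, and the harmonic frequencies come from that level; the zero-point-corrected energy of a molecule is its electronic energy together with what its harmonic vibrations hold at absolute zero.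

The isopropyl member has a reaction energy of -25.2 kcal/mol in electronic energy, the ethoxycarbonyl member one of -23.5 kcal/mol; the two differ by 1.7 kcal/mol, with the isopropyl member the lower.

In the zero-point-corrected energy, -20.2 kcal/mol is computed as the reaction energy of the isopropyl member, -19.0 kcal/mol as that of the ethoxycarbonyl member; the isopropyl member's reaction energy is the lower of the two, by 1.2 kcal/mol.

The difference, the ethoxycarbonyl member's reaction energy less the isopropyl member's, is itself a reaction energy: that of a formal exchange, the ethoxycarbonyl member's reaction run forwards and the isopropyl member's run backwards.

The isopropyl member's reaction energy shifts by +5.0 kcal/mol between electronic energy and the zero-point-corrected energy; the ethoxycarbonyl member's shifts by +4.5 kcal/mol; the difference reads +1.7 kcal/mol in electronic energy and +1.2 kcal/mol in the zero-point-corrected energy and so changes by 0.5 kcal/mol.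

The count for this class covers 168 pairs built from 123 reactions: the median shift of a reaction energy is 4.7 kcal/mol in size, the median change of a difference 0.2 kcal/mol; eight in ten differences change by 0.3 kcal/mol or less; a lower member can be named in electronic energy in 118 pairs: in the zero-point-corrected energy the same member is lower in 109, the other in none, and the call is too close in 9; this pair was itself counted for the class.

If a further pair from the class is to be judged, take the difference as it stands in electronic energy and use that value in the zero-point-corrected energy: eight pairs out of ten stay within 0.3 kcal/mol; of the 118 ranked pairs the ranking survives in 109; single reaction energies are shifted at least twice as much, 4.7 kcal/mol against 0.2 kcal/mol in the median; agreement between the two settings is counted; the accuracy of the harmonic treatment is a separate matter.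

The rule, applied to this pair, misses by 0.5 kcal/mol, outside the 0.3 kcal/mol allowed; the isopropyl member stays the lower member, in electronic energy and in the zero-point-corrected energy.

How often such an estimate holds was counted on some computed cases of the class; for further cases it may hold less often.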